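`[CH2:5]=[N+:6]=[N-:3].CC(=O)N[C:8](C)=[CH2:1]>>CC(=O)N[C@:8]1(C)[N:3]=[N:6][CH2:5][CH2:1]1`

`[CH2:5]=[N+:6]=[N-:3].C[C:8]([N+](=O)[O-])=[CH2:1]>>C[C@@:8]1([N+](=O)[O-])[N:3]=[N:6][CH2:5][CH2:1]1`

Each of the two reactions drawn here, read from left to right, is a 1,3-dipolar cycloaddition of a diazo compound to an alkene.

The single change between the two structures is the group on C8 of the alkene: the acetamido member carries an acetamido group there, bound through its nitrogen, and the nitro member carries a nitro group, also bound through nitrogen. Every other atom is drawn alike in both reactions. The diazo compound in each is diazomethane, with the chain C5, N6, N3: C5 is a methylene carbon doubly bonded to N6, which bears a formal positive charge, and N3 is the terminal nitrogen, with a formal negative charge. The alkene in each has a terminal methylene carbon, C1, doubly bonded to C8, and C8 also bears a methyl group. Two new bonds form: C5-C1 joins the two methylene carbons, and N3-C8 joins the terminal nitrogen to the substituted alkene carbon. C5-N6 drops to a single bond, and C1-C8 drops to a single bond. The varied group sits directly on C8, an atom of a new bond, and next to C1. Each product is a five-membered ring of C8, N3, N6, C5 and C1, with a double bond between N3 and N6; its C8 carries the methyl group and the varied group.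

Either member's barrier starts from the separated molecules; a gap is called only where it is larger than 1.0 kcal/mol; the kind of energy and the level stay the same throughout: electronic energy, at B3LYP-D3(BJ)/def2-SVP; the geometries come from the gas phase for both media.

The acetamido member's barrier stands at 12.4 kcal/mol and the nitro member's at 5.6 kcal/mol in the gas phase; the nitro member's is the lower by 6.8 kcal/mol.

The acetamido member comes to a barrier of 14.6 kcal/mol in a conductor-like polarizable continuum model of acetonitrile, the nitro member to one of 3.5 kcal/mol: the two lie 11.1 kcal/mol apart, and the nitro member has the lower barrier.

From the gas phase to the conductor-like model of acetonitrile the acetamido member's barrier moves by +2.2 kcal/mol and the nitro member's by -2.1 kcal/mol; taken as the nitro member's barrier less the acetamido member's, the gap is -6.8 kcal/mol in the gas phase and -11.1 kcal/mol in the conductor-like model of acetonitrile, a move of 4.3 kcal/mol.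

Among 120 counted pairs that 137 reactions of the class form, a gap moves by 0.5 kcal/mol in the median where a barrier moves by 0.8 kcal/mol (sizes alone), and by 1.1 kcal/mol or less in eight pairs of ten; counted over the 100 pairs whose gap is called in the gas phase: the same order in the conductor-like model of acetonitrile in 95, the other order in none, too close to call in 5; the count holds this pair too.

When a further pair of the class is taken up, the gap in the conductor-like model of acetonitrile is estimated as the gap in the gas phase, plus or minus 1.1 kcal/mol in eight cases of ten; the barriers themselves move somewhat further: 0.8 kcal/mol in the median against 0.5 kcal/mol, less than twice as far; how true the continuum model is lies outside these numbers.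

Here the gap moves by 4.3 kcal/mol and so lies beyond the 1.1 kcal/mol that eight of ten keep; the nitro member has the lower barrier in the gas phase and in the conductor-like model of acetonitrile alike: the order holds.

How often such an estimate holds was counted on some computed cases of the class; for further cases it may hold less often.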